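Notes to self on the step `C[CH:7]=[N+:6]=[N-:4].CS[CH:8]=[CH2:9]>>CS[C@@H:8]1[C@@H:7](C)[N:6]=[N:4][CH2:9]1`. Reading the drawing: in `C[CH:7]=[N+:6]=[N-:4]`, C7 carries a methyl group and a hydrogen, N6 sits in the middle with the positive formal charge, and N4 is the terminal nitrogen with the negative one. In `CS[CH:8]=[CH2:9]`, C8 bears the methylthio group and C9 is a plain methylene end. C7-C8 forms and N4-C9 forms, so a ring of five atoms closes, giving `CS[C@H]1CN=N[C@@H]1C`.

The forecaster reasoned that the thioether would neither strongly help nor strongly hinder the alkene. It expected a barrier near that of a plain alkene with a simple diazoalkane, and it thought the sulfur might bring it down slightly by polarizing the double bond. The forecaster argued that the methyl group on C7 should cost a little in return. For the reaction energy, the forecaster reasoned that two pi bonds would be traded for two sigma bonds, and that consuming the poorly stabilized dipole should release a lot of energy.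

Convention for the energies: what follows is electronic energy at ωB97M-V/def2-TZVP on geometries from B3LYP-D3(BJ)/def2-SVP in the gas phase wherever nothing else is named, with each barrier counted from the separated molecules. The calculation gives a 13.0 kcal/mol barrier in electronic energy above the separated molecules at ωB97M-V/def2-TZVP//B3LYP-D3(BJ)/def2-SVP in the gas phase. On the barrier: the blind forecast of 15.0 kcal/mol for the barrier in electronic energy above the separated molecules at ωB97M-V/def2-TZVP//B3LYP-D3(BJ)/def2-SVP in the gas phase came out 2.0 kcal/mol too high, which counts as a hit. On the energy of the whole step: the blind forecast of -42.0 kcal/mol for the reaction energy in electronic energy between the separate, relaxed molecules of the two sides at ωB97M-V/def2-TZVP//B3LYP-D3(BJ)/def2-SVP in the gas phase came out 0.7 kcal/mol too low, which counts as a hit.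

Now the same saddle point in other kinds of energy. With vibrations included, going from electronic energy to electronic energy with zero-point energy raises the barrier by 1.8 kcal/mol. Next, going from electronic energy to enthalpy moves the barrier by 0.8 kcal/mol, which counts as about the same. Then going from electronic energy to free energy (harmonic, 1 atm) raises the barrier by 14.7 kcal/mol. The treatment after Grimme lets each vibration's entropy lie between that of a harmonic oscillator and that of a free rotor, nearer the rotor the softer the vibration, while zero-point energy and enthalpy stay harmonic. With that treatment and the other standard state the calculation gives a 25.9 kcal/mol barrier in free energy (low modes after Grimme, 1 M) above the separated molecules at ωB97M-V/def2-TZVP//B3LYP-D3(BJ)/def2-SVP in the gas phase.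

Last question: from where is the count taken? The two partners form a complex on the way in, and from there the calculation gives a 16.4 kcal/mol barrier in electronic energy above the complex of the two partners at ωB97M-V/def2-TZVP//B3LYP-D3(BJ)/def2-SVP in the gas phase.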